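`C[Si](C)(C)[C:6](=[O:9])[CH:1]=[C:7]=[O:8].FC(F)(F)[CH:10]=[O:3]`

Which bonds does this step make, which does it lose, and what sits at each reacting atom on the two sides? In the ketene molecule, a trimethylsilyl group sits on C6, a carbonyl carbon that bears O9 and is joined to C1; C1 carries one hydrogen and links C6 to the ketene carbon C7, which bears O8. In the aldehyde, a trifluoromethyl group and one hydrogen sit on the carbonyl carbon C10, which bears O3. The reaction is drawn as `C[Si](C)(C)[C:6](=[O:9])[CH:1]=[C:7]=[O:8].FC(F)(F)[CH:10]=[O:3]>>C[Si](C)(C)[C:6]1=[CH:1][C:7](=[O:8])[O:3][C@H:10](C(F)(F)F)[O:9]1`. The step drawn here, read from left to right, is a [4+2] cycloaddition of an alpha-oxoketene with a carbonyl compound to a 1,3-dioxin-4-one.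

The left side holds two separate molecules; the right side holds one molecule with a six-membered ring. Two bonds form: O9-C10 and C7-O3. On the right, the former carbonyl oxygen O9 is bonded to C6 and C10, and the former aldehyde oxygen O3 is bonded to C10 and C7. No atom leaves a neighbour it had on the left: what is gone is the second bond of three double bonds. O9-C6 drops to a single bond, C1-C7 drops to a single bond, and C10-O3 drops to a single bond. C6-C1 rises to a double bond. C10 now carries four different groups: the hydrogen, the trifluoromethyl group, O3 and O9, and the product is drawn as one enantiomer at this centre. C7 now has three neighbours: C1, O8 and O3. O8 is the one oxygen of the product that stands outside the ring.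

The energies are electronic, in the gas phase; the geometries come from B3LYP-D3(BJ)/def2-SVP and stay the same at both levels; by reaction energy is meant the difference between the separate, relaxed molecules of the two sides. This step's reaction energy is -40.1 kcal/mol at B3LYP-D3(BJ)/def2-SVP and -31.4 kcal/mol at B3LYP-D3(BJ)/def2-TZVP: the reaction energy shifts by +8.7 kcal/mol. Within the class, over 473 counted steps, the shift has a median of +7.6 kcal/mol, eight of ten from +6.4 kcal/mol to +9.2 kcal/mol; this step is among those counted and lies inside that span. Given a further step of the class, its reaction energy at B3LYP-D3(BJ)/def2-SVP plus 7.6 kcal/mol stands for the one at B3LYP-D3(BJ)/def2-TZVP, allowing 1.6 kcal/mol, that span's farthest reach from its median; the margin is on the shift between the two levels alone, not on how accurate either level is. On this step: -40.1 kcal/mol plus 7.6 kcal/mol gives -32.5 kcal/mol; at B3LYP-D3(BJ)/def2-TZVP the calculation gives -31.4 kcal/mol, 1.1 kcal/mol away, inside the margin. This step's reaction energy is better taken from ωB97M-V/def2-TZVP, which on the same geometries gives -38.0 kcal/mol.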